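In `[O:8]=[C:2]=[CH:5][C:1](=[O:6])C=O` the ketene carbon C2 carries O8 and is joined to C5; C5 is joined in turn to C1, which carries O6 and a formyl group. In `C[C:4](=[O:9])C(F)(F)F` the carbonyl carbon C4, doubly bound to O9, carries a methyl group and a trifluoromethyl group. The reaction as drawn is `O=C[C:1]([CH:5]=[C:2]=[O:8])=[O:6].C[C:4](C(F)(F)F)=[O:9]>>C[C@@:4]1(C(F)(F)F)[O:6][C:1](C=O)=[CH:5][C:2](=[O:8])[O:9]1`.

The step drawn here, read from left to right, is a [4+2] cycloaddition of an alpha-oxoketene with a carbonyl compound to a 1,3-dioxin-4-one.

Two bonds form, O6-C4 and C2-O9. C1-C5 rises to a double bond, while O6-C1, C5-C2 and C4-O9 each drop to a single bond. The product `C[C@:4]1(C(F)(F)F)[O:9][C:2](=[O:8])[CH:5]=[C:1](C=O)[O:6]1` holds a six-membered ring. In that ring C2 carries O8 and O9, and C1 keeps the formyl group.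

The forecaster reasoned that the two carbonyl groups would make the ketene carbon C2 strongly electrophilic. It reasoned that a carbonyl oxygen such as O9 would attack that carbon readily, so it expected C2-O9 to change before O6-C4. The forecaster thought that the trifluoromethyl group would make C4 a much better acceptor for O6, and it expected the second bond to follow closely. It expected a single transition state with no intermediate between the two closures, so the path should run in one stage. The forecaster reasoned that so electrophilic a ketene and so activated a ketone should react readily, and it guessed the barrier accordingly. The forecaster judged that the polar closure would put the transition state at the centre of the path.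

Now to the calculation. What follows is electronic energy at B3LYP-D3(BJ)/def2-SVP in the gas phase wherever nothing else is named, with each barrier counted from the complex of the two partners. By bond order is meant the Wiberg bond order in the IAO basis.

Where does the transition state lie? The transition state comes at 47% of the stretch of the path in which the bonds change. For the contacts O6-C4 and C2-O9, at 47% of the stretch of the path in which the bonds change the electronic energy at B3LYP-D3(BJ)/def2-SVP in the gas phase is 5.2 kcal/mol above the complex of the two partners, with O6-C4 at 2.03 Å (bond order 0.26), C2-O9 at 1.99 Å (0.27).

The climb to this saddle point comes out, on the refined energies, as a barrier of 8.5 kcal/mol in electronic energy above the complex of the two partners at ωB97M-V/def2-TZVP//B3LYP-D3(BJ)/def2-SVP in the gas phase. The path's own profile has a barrier of 5.2 kcal/mol in electronic energy above the complex of the two partners at B3LYP-D3(BJ)/def2-SVP in the gas phase. The blind forecast of 12.0 kcal/mol for the barrier in electronic energy above the complex of the two partners at B3LYP-D3(BJ)/def2-SVP in the gas phase came out 6.8 kcal/mol too high.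

The blind forecast that the transition state would be central does not hold: judged by how far the bond changes have come at the transition state, 27% on average (under 40% early, over 60% late), the transition state is early; the per cent of the stretch says where it lies on the way, which is another measure.

Do O6-C4 and C2-O9 change together or one after the other? C2-O9 and O6-C4 are about equally far along at the transition state. Along the path, O6-C4 is half changed at 65% of the stretch of the path in which the bonds change, and C2-O9 is half changed at 65% of that stretch. As to the sequence, the blind forecast that C2-O9 would change before O6-C4 along the path stays open: the calculation does not settle it. On the shape of the path, the forecast that the path would run in one stage holds: the path has a single stage.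

Beyond the transition state, O6-C4 and C2-O9 remain the bonds to look at, and at 96% of the stretch of the path in which the bonds change the electronic energy at B3LYP-D3(BJ)/def2-SVP in the gas phase is 15.8 kcal/mol below the complex of the two partners, with O6-C4 at 1.49 Å (bond order 0.85), C2-O9 at 1.45 Å (0.88).

At 96% of that stretch the path is not yet at its end: the energy there lies 5.4 kcal/mol above the minimum at the product end of the path. The step comes with a -21.2 kcal/mol reaction energy in electronic energy between the minima at the two ends of the path at B3LYP-D3(BJ)/def2-SVP in the gas phase.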